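Let us put on the board what the forecaster could see: the reactant `CC(=C=O)/C=C(\N)O`, the product `CC12C(=O)C1C2(N)O`, the list of bonds that change, and the kind of number that was asked for. What it could not see is any energy, any length, any bond order. With labels the step reads `C[C:1](=[C:2]=O)/[CH:9]=[C:7](\N)O>>C[C:1]12[C:2](=O)[CH:9]1[C:7]2(N)O`.

We read the drawing ourselves. C1 bears the methyl group and is doubly bonded to C2, which carries the oxygen. C9 is joined to C1 and doubly bonded to C7, and C7 carries the amino and the hydroxyl group. In the product C7-C1 forms and C9-C2 forms. Each new bond closes a ring of three atoms, and the two rings share an edge.

Now the forecaster's argument. The forecaster reasoned that only pi bonds are consumed, so the cost should come from building two small rings and giving up conjugation. It reasoned that such a step should have a high barrier. On the two new bonds, the forecaster thought of C2 as the electrophilic carbon and of C9 as the nucleophilic one, and it expected their bond to be the shorter of the two at the saddle point. It expected the bond from C7 to C1 to be the longer one there. The forecaster judged that the product should lie high in energy, so the transition state should resemble it and come late on the path.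

We turn to the geometry. At the saddle point the reacting atoms form a ring of four atoms, and the optimised structure has a C7-C1 distance of 2.02 Å at the transition state. On that contact: the forecast of 2.10 Å for C7-C1 is 0.08 Å longer than the calculated value and counts as a hit. The other new bond comes out with a C9-C2 distance of 1.55 Å. The forecast of 1.75 Å for C9-C2 is 0.20 Å longer than the calculated value. For scale, the path ends with a C7-C1 distance of 1.53 Å at the product end of the path and a C9-C2 distance of 1.45 Å.

How far has each bond come? A word on conventions: the charges are IAO charges and the bond orders are of Wiberg's kind, in the IAO basis. By that count, C9-C2 has made 79% of its change in bond order at the transition state, and C7-C1 has made 43% of its change in bond order. Across both, the two forming bonds have made 61% of their change in bond order on average. As to where the saddle point sits on the path, the blind forecast that the transition state would be late holds: this is a late transition state.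

That leaves the energy, and we fix the convention before we write anything down: what follows is electronic energy at B3LYP-D3(BJ)/def2-SVP in the gas phase wherever nothing else is named, with each barrier counted from the minimum at the reactant end of the path. Between its two ends the path shows a reaction energy of 31.3 kcal/mol in electronic energy between the minima at the two ends of the path at B3LYP-D3(BJ)/def2-SVP in the gas phase. We check the climb with two other functionals. One of them gives a 42.4 kcal/mol barrier in electronic energy above the minimum at the reactant end of the path at M06-2X/def2-TZVP//B3LYP-D3(BJ)/def2-SVP in the gas phase. From the other we get a 43.8 kcal/mol barrier in electronic energy above the minimum at the reactant end of the path at ωB97M-V/def2-TZVP//B3LYP-D3(BJ)/def2-SVP in the gas phase. At the level of the geometry itself we find a 42.9 kcal/mol barrier in electronic energy above the minimum at the reactant end of the path at B3LYP-D3(BJ)/def2-SVP in the gas phase. For this number, the blind forecast of 42.0 kcal/mol for the barrier in electronic energy above the minimum at the reactant end of the path at B3LYP-D3(BJ)/def2-SVP in the gas phase lies 0.9 kcal/mol under the calculated value and counts as a hit.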